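When the ring of a silyl-substituted cyclobutenone opens, two alkenes can emerge from one reactant: how high is the barrier to each of them? The starting structure is `C[Si](C)(C)[C@H:3]1[C:6](C)=[C:4](C)[C:9]1=O`. Its four ring atoms are C3, C6, C4 and C9. C9 is the carbonyl carbon; C4 and C6 are joined by the ring double bond, and each carries a methyl group; C3 carries a hydrogen and the trimethylsilyl group, and its bond to C9 closes the ring.

Drawn as a reaction, one path reads `C[Si](C)(C)[C@H:3]1[C:6](C)=[C:4](C)[C:9]1=O>>C[Si](C)(C)/[CH:3]=[C:6](\C)[C:4](C)=[C:9]=O`. The other reads `C[Si](C)(C)[C@H:3]1[C:6](C)=[C:4](C)[C:9]1=O>>C[Si](C)(C)/[CH:3]=[C:6](/C)[C:4](C)=[C:9]=O`. Both drawings show the same bond changes. C9-C3 breaks, and the four-membered ring is gone. C9-C4 rises to a double bond, which gives the ketene end of the chain, with C9 doubly bonded to the oxygen as well. C6-C3 rises to a double bond. C4-C6 drops to a single bond.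

The paths go by the names of the alkenes they give. The product `C[C:4](=[C:9]=O)/[C:6](C)=[CH:3]/[Si](C)(C)C` is the E-alkene: across the double bond C6-C3, the trimethylsilyl group on C3 stands opposite C4 and on the side of the methyl group of C6. The product `C[C:4](=[C:9]=O)/[C:6](C)=[CH:3]\[Si](C)(C)C` is the Z-alkene: there the trimethylsilyl group stands on the side of C4, opposite that methyl group. The hydrogen on C3 takes the other position in each case. The fork lies in the placing of these two substituents on C3, and the bonds that change are shared.

Four questions stay open. How high is the saddle point on each path, measured from the shared reactant? How far along its path does each saddle point stand? What energy separates each alkene from that reactant? And do the two atoms of the breaking bond carry different charges at the transition state?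

The setting, unless another is named: electronic energy, ωB97M-V/def2-TZVP//B3LYP-D3(BJ)/def2-SVP, the gas phase, with a barrier measured from the reactant at its lowest located minimum. For the step from `CC1=C(C)[C@H]([Si](C)(C)C)C1=O` to the two alkenes, going from the E-alkene path to the Z-alkene path lowers the barrier in electronic energy above the reactant at its lowest located minimum at ωB97M-V/def2-TZVP//B3LYP-D3(BJ)/def2-SVP in the gas phase by 4.4 kcal/mol, from 30.5 kcal/mol to 26.1 kcal/mol. With both barriers in place, the Z-alkene path is favoured over the E-alkene path, of the paths computed.

The position of each saddle point comes next. The charges are IAO charges and the bond orders are of Wiberg's kind, in the IAO basis, at B3LYP-D3(BJ)/def2-SVP. The E-alkene transition state is central, and the Z-alkene transition state is late.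

Placing the two alkenes on the energy scale gives the other end of each path. The reaction energy in electronic energy between the reactant and the product, each at its lowest located minimum at ωB97M-V/def2-TZVP//B3LYP-D3(BJ)/def2-SVP in the gas phase on the Z-alkene path, 8.0 kcal/mol, is higher than that on the E-alkene path, 5.1 kcal/mol.

The atoms of the breaking bond are C9 and C3, and their charges are the next point. The two paths are about the same in the charge on C9 and the charge on C3, all at the transition state.

One further pair of barriers comes from the method that supplied the geometries. The barrier in electronic energy above the reactant at its lowest located minimum at B3LYP-D3(BJ)/def2-SVP in the gas phase on the E-alkene path, 27.5 kcal/mol, is higher than that on the Z-alkene path, 23.6 kcal/mol.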